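`O=[C:2]1[O:11][C@H:6]2[CH:3]=[CH:5][C@:4]1(C(F)(F)F)[C:10](Br)=[CH:8]2`

Let us start with what sits on the reacting atoms as drawn. C4 carries the trifluoromethyl group and is bonded to the carbonyl carbon C2. Its neighbour C10 bears the bromine and is joined by a double bond to C8. C6, at the other bridgehead, carries a hydrogen and the ring oxygen O11, and O11 is bonded to C2, so a lactone bridge spans C4 and C6. C3 and C5 share the other ring double bond. On the board the step is `O=[C:2]1[O:11][C@H:6]2[CH:3]=[CH:5][C@:4]1(C(F)(F)F)[C:10](Br)=[CH:8]2>>O=[C:2]=[O:11].FC(F)(F)[c:4]1[cH:5][cH:3][cH:6][cH:8][c:10]1Br`. The step drawn here, read from left to right, is a retro-Diels-Alder loss of carbon dioxide from the bicyclic adduct of a 2-pyrone and an alkyne. Two bonds break, C4-C2 and C6-O11, and both belong to the bridge.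

From these structures the forecaster reasoned that the polarized carbon-oxygen bridge bond would ease the barrier. It also thought that the departing fragment would be partly stabilized at the transition state. On the two bonds, one would expect C4-C2 to stretch first because the trifluoromethyl group and the bromine-bearing carbon should stabilize what builds up at C4. The forecaster pictured the oxygen lingering at C6 with C4-C2 in the lead. The forecaster judged that so strongly exothermic a step should have an early transition state with both bridge bonds only modestly stretched. It expected one concerted stage with no intermediate behind the single transition state.

Now to the calculation, and first its terms: energies are given in electronic energy at B3LYP-D3(BJ)/def2-SVP in the gas phase, unless something else is named, and a barrier is counted from the minimum at the reactant end of the path. As for the bonds, the charges are IAO charges and the bond orders are of Wiberg's kind, in the IAO basis.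

We follow the path from the reactant end and keep our eyes on C4-C2 and C6-O11. 23% into the stretch of the path in which the bonds change, the electronic energy at B3LYP-D3(BJ)/def2-SVP in the gas phase stands at 12.3 kcal/mol above the minimum at the reactant end of the path; C4-C2 is 1.72 Å long (bond order 0.72), C6-O11 is 1.79 Å long (0.62).

Where does the transition state lie? The transition state comes at 35% of the stretch of the path in which the bonds change. The blind forecast that the transition state would be early does not hold: the two breaking bonds have made 40% of their change in bond order at the transition state, on average: by that measure (under 40% early, over 60% late) it is central; where it lies on the way, in per cent of the stretch, is another measure.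

How far has each of C6-O11 and C4-C2 gone there? At the transition state, C6-O11 is further along than C4-C2. C6-O11 is half changed at 36% of the stretch of the path in which the bonds change, while C4-C2 is half changed at 49% of that stretch. As for the sequence, the blind forecast that C4-C2 would change before C6-O11 along the path has the numbers leaning against it: they put C6-O11 ahead, though not by enough on every measure for a firm call.

How high is the climb? The calculation gives a barrier in electronic energy above the minimum at the reactant end of the path at ωB97M-V/def2-TZVP//B3LYP-D3(BJ)/def2-SVP in the gas phase that comes to 19.5 kcal/mol. Beside it stands a barrier in electronic energy above the minimum at the reactant end of the path at B3LYP-D3(BJ)/def2-SVP in the gas phase that comes to 14.5 kcal/mol. The blind forecast of 27.0 kcal/mol for the barrier in electronic energy above the minimum at the reactant end of the path at B3LYP-D3(BJ)/def2-SVP in the gas phase came out 12.5 kcal/mol too high. The blind forecast that the path would run in one stage holds: the path runs in one stage.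

Now the same two bonds, C4-C2 and C6-O11, on the far side of the saddle point. 98% into the stretch of the path in which the bonds change, the electronic energy at B3LYP-D3(BJ)/def2-SVP in the gas phase stands at 24.3 kcal/mol below the minimum at the reactant end of the path; C4-C2 is 2.39 Å long (bond order 0.07), C6-O11 is 2.35 Å long (0.02). The point at 98% of that stretch is not the path's end: its energy stands 31.6 kcal/mol above the minimum at the product end of the path. Overall the step has a reaction energy in electronic energy between the minima at the two ends of the path at B3LYP-D3(BJ)/def2-SVP in the gas phase that comes to -55.9 kcal/mol.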